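The step as drawn is `Cc1c(C(=O)N/N=C/c2ccncc2)nnn1N(c1ccccc1)[C:4](=[O:1])[O:9][C:3](C)(C)[CH3:8]>>Cc1c(C(=O)N/N=C/c2ccncc2)nnn1N(c1ccccc1)[C:4]([OH:1])=[O:9].C[C:3](C)=[CH2:8]`. On the left, C4 is a carbonyl carbon: it carries O1, O9 and a nitrogen that also bears a phenyl ring and a triazole ring. O9 links C4 to C3, and C3 carries two methyl groups besides C8, a third methyl carbon. H8 is one of the three hydrogens on C8.

In kind, the step is a loss of isobutene from a tert-butyl carbamate.

Which bonds change? On the right, O1 carries the former H8, while C3 and C8 belong to a separate molecule. O1-H8 forms, O9-C3 breaks and C8-H8 breaks. Three other bonds differ as well: C4-O1 turns into a single bond, C4-O9 becomes double, and C3-C8 becomes double.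

H8 is bonded to C8 in the reactant and to O1 in the product. O9 is bonded to C3 in the reactant, and the two atoms stand in different molecules on the right. What do these three distances look like at the transition state?

The optimised structures give O9-C3 of length 1.47 Å at the path's start and a C8-H8 distance of 1.09 Å at the path's reactant end. Against these stand O1-H8 at 1.45 Å and O9-C3 at 2.28 Å and C8-H8 at 1.23 Å at the saddle. The bond that forms has O1-H8 at 0.98 Å at the path's product end.

How much of each bond is present at the transition state? As a gauge, GFN2-xTB provided the bond orders, of Wiberg's kind. The three bonds that form or break show O1-H8 with a bond order of 0.24 at the transition state, O9-C3 with a bond order of 0.15 and C8-H8 with a bond order of 0.57. The three other bonds have C4-O1 with a bond order of 1.38, C4-O9 with a bond order of 1.48 and C3-C8 with a bond order of 1.36.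

What does this structure cost? Both energies and geometries stem from OrbMol v2, which is a neural network potential. The potential stands in for ωB97M-V with def2-TZVPD. The electronic energies were corrected by a small network taught on related steps at the potential's target DFT level. For the energies, the scale is gas-phase electronic energy, from the reactant-side minimum.

How high is the transition state? The calculation gives a 39.5 kcal/mol barrier. A single starting conformer underlies the barrier.

Where do the products lie? The step closes with an energy change of 11.4 kcal/mol, between the minima at either end, where the products lie together as one complex. Electronic energies hold no zero-point energy, while a hydrogen moves in this step.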